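`C1CC1/[CH:5]=[CH:3]/[CH:2]=[CH2:8].N#C[C:4]#[C:9]C#N>>N#C[C:4]1=[C:9](C#N)[C@H:5](C2CC2)[CH:3]=[CH:2][CH2:8]1`

`C/[CH:5]=[CH:3]/[CH:2]=[CH2:8].N#C[C:4]#[C:9]C#N>>C[C@H:5]1[CH:3]=[CH:2][CH2:8][C:4](C#N)=[C:9]1C#N`

One class holds both reactions shown: taken from left to right as drawn, either one is a Diels-Alder reaction with an alkyne as the dienophile.

In both the cyclopropyl member and the methyl member, the left-hand side holds the same alkyne, with C4 and C9 joined by a triple bond and a cyano group on each of these two carbons. Beside it stands a diene whose four-carbon chain runs C8, C2, C3, C5, with double bonds at C8-C2 and C3-C5. The right-hand side of each reaction holds one molecule, with a six-membered ring of C8, C2, C3, C5, C9 and C4. Two bonds are new there, C8-C4 and C5-C9, and none breaks. C8-C2 drops to a single bond, as does C3-C5, and C2-C3 rises to a double bond. The triple bond C4-C9 is a double bond in the ring. The changed group is the substituent on C5: the cyclopropyl member carries a cyclopropyl group there, attached through one of its ring carbons, and the methyl member carries a methyl group. On the left-hand side this group stands on a diene end, C5, one of the atoms whose bonds change. On the right-hand side it stands on the same atom, now a ring carbon bonded to C3 and C9.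

Neither the kind of energy nor the medium changes: each number is an electronic reaction energy in the gas phase; which member has the lower, that is the more negative, reaction energy is said only for differences above 1.0 kcal/mol; at neither level is a structure relaxed again: reactants and products stand as optimised at B3LYP-D3(BJ)/def2-SVP; one definition serves both members: right-hand side less left-hand side, taken between the separate, relaxed molecules of the two sides.

The cyclopropyl member's reaction energy at B3LYP/def2-SVP amounts to -54.5 kcal/mol, the methyl member's to -56.1 kcal/mol; the two differ by 1.6 kcal/mol, with the methyl member the lower.

Taken at B3LYP-D3(BJ)/def2-SVP, the reaction energy is -64.7 kcal/mol in the cyclopropyl member's case and -65.2 kcal/mol in the methyl member's, 0.5 kcal/mol from each other: no lower member is named.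

The methyl member's reaction energy less the cyclopropyl member's equals the energy of an exchange on paper, in which the methyl member's reaction runs forwards and the cyclopropyl member's backwards.

On going from B3LYP/def2-SVP to B3LYP-D3(BJ)/def2-SVP the reaction energy of the cyclopropyl member shifts by -10.2 kcal/mol, the one of the methyl member by -9.1 kcal/mol: the difference goes from -1.6 kcal/mol to -0.5 kcal/mol, a change of 1.1 kcal/mol.

For this class the count runs over 67 pairs, which draw on 89 reactions: a reaction energy shifts by 8.3 kcal/mol in the median, a difference by 0.2 kcal/mol (sizes only); eight in ten differences change by 0.6 kcal/mol at most; ranking is possible at B3LYP/def2-SVP for 51 pairs: at B3LYP-D3(BJ)/def2-SVP the ranking comes out the same in 49, opposite in none, too close to call in 2; this pair is part of that count.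

If a further pair from the class is to be judged, take the difference at B3LYP-D3(BJ)/def2-SVP to be its value at B3LYP/def2-SVP: within 0.6 kcal/mol of that value eight times out of ten; in 49 of the 51 ranked pairs the lower member stays the same; single reaction energies are shifted at least twice as much, 8.3 kcal/mol against 0.2 kcal/mol in the median; the 0.6 kcal/mol reflects how the differences scatter, not how accurate either level is.

The rule, applied to this pair, misses by 1.1 kcal/mol, outside the 0.6 kcal/mol allowed; at B3LYP/def2-SVP the lower reaction energy belongs to the methyl member; at B3LYP-D3(BJ)/def2-SVP the call is too close.

How often such an estimate holds was counted on some computed cases of the class; for further cases it may hold less often.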